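How does this sulfur ring come open, and what does it cost? Look at the drawing: `C[C@H:2]1[S:6][CH:9]=[C:1]1F>>C/[CH:2]=[C:1](\F)[CH:9]=[S:6]`. On the left stands a four-membered ring with one sulfur atom and one carbon-carbon double bond in it. C2 bears the methyl group and a hydrogen, and it is bonded to S6. C1 bears the fluorine, and C9 bears a hydrogen. The methyl group therefore sits on an end of the bond that has to go, and the fluorine sits on the neighbouring atom. As drawn, from left to right, this step is a four-electron ring opening of a 2H-thiete.

Now compare the two sides. S6-C2 breaks. S6-C9 rises to a double bond, C1-C2 rises to a double bond, and C9-C1 drops to a single bond. Both groups stay on their atoms, and the open chain ends in a carbon-sulfur double bond.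

Charges are IAO charges and bond orders are Wiberg bond orders in the IAO basis, at B3LYP-D3(BJ)/def2-SVP. With that settled, we can put our questions. How long is S6-C2 at the transition state? How far along is that bond there, and where do the other three bonds stand? Does charge shift between the two atoms as they part?

Take the distance to begin with. The optimised structures have an S6-C2 distance of 1.89 Å at the reactant end of the path, and next an S6-C2 distance of 2.48 Å at the transition state. In terms of bonding, S6-C2 has made 46% of its change in bond order. The remaining ring bonds appear as S6-C9 with a bond order of 1.34, C1-C2 with a bond order of 1.25 and C9-C1 with a bond order of 1.55. The transition state is central. Is there any stop on the way? The path has a single stage.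

Now the charges at the two ends of the breaking bond. The sulfur end carries 0.10 e on S6 at the reactant end of the path, and then -0.05 e on S6 at the transition state. The carbon end carries -0.16 e on C2 at the reactant end of the path, and then -0.05 e on C2 at the transition state.

That brings us to the cost. The setting, unless another is named: free energy (low modes after Grimme, 1 atm), ωB97M-V/def2-TZVP//B3LYP-D3(BJ)/def2-SVP, the gas phase, with a barrier measured from the minimum at the reactant end of the path. For the climb to the saddle point, the calculation gives a barrier of 27.1 kcal/mol at ωB97M-V/def2-TZVP//B3LYP-D3(BJ)/def2-SVP in the gas phase, in free energy (low modes after Grimme, 1 atm), above the minimum at the reactant end of the path. And where does the step end? The open chain comes out with a reaction energy of -5.3 kcal/mol at ωB97M-V/def2-TZVP//B3LYP-D3(BJ)/def2-SVP in the gas phase, in free energy (low modes after Grimme, 1 atm), between the minima at the two ends of the path.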